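`N[C:6](=[O:7])[CH3:8].C=[CH:4][CH:3](N)[OH:9]`

The bonds change in a ring of eight atoms at the saddle point: C4, H8, C8, C6, O7, H9, O9, C3, and back to C4. I walk round it now. The reactants are `[CH3:8][C:6](N)=[O:7]` and `C=[CH:4][CH:3](N)[OH:9]`. C3 bears the nitrogen, O9 and C4. C8-H8 breaks and C4-H8 forms. O9-H9 breaks and H9-O7 forms. C3-C4 breaks as well. That makes two bonds formed and three broken. C3-O9 rises to a double bond. C8-C6 rises to a double bond. C6-O7 drops to a single bond. Two molecules go in and three come out: `NC=O`, `C=C` and `C=C(N)O`.

I have the structures settled, so I turn to the energies. The saddle point and the minima on both sides were optimised at B3LYP-D3(BJ)/def2-SVP. Every other level here is a single point on those geometries. How high is the barrier? How much does the number differ from level to level? And what about the reaction energy? Barriers are counted from the separated molecules; unless something else is named they are given in electronic energy, in the gas phase, at B3LYP-D3(BJ)/def2-SVP. I begin with the level of the optimisation. The calculation gives a 48.4 kcal/mol barrier in electronic energy above the separated molecules at B3LYP-D3(BJ)/def2-SVP in the gas phase. For the whole step, I note a reaction energy of 24.8 kcal/mol in electronic energy between the separate, relaxed molecules of the two sides at B3LYP-D3(BJ)/def2-SVP in the gas phase.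

Next comes B3LYP/def2-SVP. Here the computed step has a 55.2 kcal/mol barrier in electronic energy above the separated molecules at B3LYP/def2-SVP//B3LYP-D3(BJ)/def2-SVP in the gas phase. The two sides of the step are separated by a reaction energy of 21.3 kcal/mol in electronic energy between the separate, relaxed molecules of the two sides at B3LYP/def2-SVP//B3LYP-D3(BJ)/def2-SVP in the gas phase. I write down the dispersion term on its own: at B3LYP-D3(BJ)/def2-SVP, in electronic energy, the D3(BJ) dispersion term lowers the barrier, counted from the separated molecules, by 6.8 kcal/mol.

Now I move to M06-2X/def2-TZVP. On the same geometries the calculation finds a 61.6 kcal/mol barrier in electronic energy above the separated molecules at M06-2X/def2-TZVP//B3LYP-D3(BJ)/def2-SVP in the gas phase. The step as a whole comes with a reaction energy of 25.0 kcal/mol in electronic energy between the separate, relaxed molecules of the two sides at M06-2X/def2-TZVP//B3LYP-D3(BJ)/def2-SVP in the gas phase. I record the shift: going from B3LYP-D3(BJ)/def2-SVP to M06-2X/def2-TZVP//B3LYP-D3(BJ)/def2-SVP, in electronic energy in the gas phase, raises the barrier, counted from the separated molecules, by 13.2 kcal/mol.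

One level remains. On those geometries the calculation arrives at a 63.7 kcal/mol barrier in electronic energy above the separated molecules at ωB97M-V/def2-TZVP//B3LYP-D3(BJ)/def2-SVP in the gas phase. For the whole step I have a reaction energy of 24.9 kcal/mol in electronic energy between the separate, relaxed molecules of the two sides at ωB97M-V/def2-TZVP//B3LYP-D3(BJ)/def2-SVP in the gas phase. I close with the shift: going from B3LYP-D3(BJ)/def2-SVP to ωB97M-V/def2-TZVP//B3LYP-D3(BJ)/def2-SVP, in electronic energy in the gas phase, raises the barrier, counted from the separated molecules, by 15.3 kcal/mol.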